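In `C[N:6]([C:8](=O)O)[CH:5](C)[NH2:7]>>C/[N:6]=[CH:5]\C.O=[C:8](O)[NH2:7]`, C5 carries a methyl group, one hydrogen and two nitrogens, the amino nitrogen N7 and N6; N6 in turn carries a methyl group and the carboxyl carbon C8, which bears a carbonyl oxygen and a hydroxyl group. The steps classed with this one are steps that start from one molecule, taken from a public data set and computed anew; they share one pattern of bonds with it: a carbon-nitrogen bond forms, two carbon-nitrogen bonds break and a carbon-nitrogen single bond becomes a double bond. The class takes in which changing bonds share an atom and leaves out all else in a structure; in size the members go up to 10 non-hydrogen atoms. The reactant is a single molecule, a carbamic acid with two carbon substituents on its nitrogen N6, and its two nitrogens are joined through C5. N7 has two hydrogens and, as drawn, no bond to C8; the two atoms are linked through C5 and N6. In the step, C8-N7 forms and joins the amino nitrogen to the carboxyl carbon. N6-C8 breaks, and C5-N7 breaks in the same step. C5-N6 rises to a double bond. At the saddle point the reacting atoms C5, N6, C8 and N7 form a ring of four atoms. Two molecules result: the imine `C/[CH:5]=[N:6]\C`, with a methyl group and one hydrogen on C5 and a methyl group on N6, and the unsubstituted carbamic acid `[NH2:7][C:8](=O)O`, in which N7 is the nitrogen on C8. Barriers from the minimum at the reactant end of the path, in electronic energy, in the gas phase, on geometries optimised at B3LYP-D3(BJ)/def2-SVP. Between B3LYP/def2-SVP and B3LYP-D3(BJ)/def2-SVP this step's barrier moves by -0.3 kcal/mol: from 67.0 kcal/mol to 66.7 kcal/mol. That move has a median of -0.7 kcal/mol in its class (162 steps computed alike) and runs from -1.6 kcal/mol to +0.2 kcal/mol in eight of ten: this step lies inside that span. A median move of -0.7 kcal/mol is less than the scatter around it: the allowance counts for more than the median; for a next step computed alike expect the barrier at B3LYP-D3(BJ)/def2-SVP within 0.9 kcal/mol of its barrier at B3LYP/def2-SVP plus the class's median: in the class itself that held for eight of ten or more of the steps. If nothing is added, this step's barrier at B3LYP/def2-SVP is 0.3 kcal/mol off the one at B3LYP-D3(BJ)/def2-SVP; once the median is added the distance is 0.4 kcal/mol (the sum: 66.3 kcal/mol): within the allowance; for this one step adding the median widens the miss. The 162 steps counted include this step.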